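Bonds to make and bonds to break, read off the drawing: `CC(C)[C@@H]1[C@@H]([N+](=O)[O-])[C@H:7]2[N:2]=[N:1][C@:4]1(C)[N:9]=[N:3]2>>CC(C)[C@@H]1[C@@H]([N+](=O)[O-])[CH:7]=[N:2][N:1]=[C:4]1C.[N:3]#[N:9]`. C4-N9 and N3-C7 break. No bond between new partners forms. The step drawn here, read from left to right, is a retro-Diels-Alder loss of dinitrogen from the bicyclic adduct of an azine and an alkene.

I walk round the reactant. C4 carries the methyl group, and C7 carries a hydrogen. These two carbons are the bridgeheads. Three bridges of two atoms each join them. One bridge is N1 and N2, drawn with a double bond. Another is N9 and N3, also drawn with a double bond. The third is a pair of carbons: the one bonded to C4 bears the isopropyl group, and the one bonded to C7 bears the nitro group.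

I cut C4-N9 and N3-C7 on the drawing. N9 and N3 leave as dinitrogen, and N9-N3 rises to a triple bond. C4-N1 rises to a double bond. C7-N2 rises to a double bond. N2-N1 drops to a single bond. What stays behind is a six-membered ring with four carbons and two nitrogens. The methyl, isopropyl and nitro groups all stay on that ring.

Two things remain open for me: the place of the transition state and the sequence of the two bond changes. I also want the height of the barrier.

I fix my yardsticks now. Charges are IAO charges and bond orders are Wiberg bond orders in the IAO basis. The level is B3LYP-D3(BJ)/def2-SVP in the gas phase and the energies are given in electronic energy, unless something else is named; a barrier is counted from the minimum at the reactant end of the path.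

I look at C4-N9 and N3-C7. 26% into the stretch of the path in which the bonds change, the electronic energy at B3LYP-D3(BJ)/def2-SVP in the gas phase stands at 9.6 kcal/mol above the minimum at the reactant end of the path; C4-N9 is 1.77 Å long (bond order 0.62), N3-C7 is 1.77 Å long (0.63).

Where does the transition state lie? The transition state comes at 30% of the stretch of the path in which the bonds change.

How far have the bond changes come there? Judged by how far the bond changes have come at the transition state, 42% on average (under 40% early, over 60% late), the transition state is central; the per cent of the stretch says where it lies on the way, which is another measure.

How high does the path go? The climb comes out as a 9.9 kcal/mol barrier in electronic energy above the minimum at the reactant end of the path at B3LYP-D3(BJ)/def2-SVP in the gas phase. Beside it I set a 12.6 kcal/mol barrier in electronic energy above the minimum at the reactant end of the path at ωB97M-V/def2-TZVP//B3LYP-D3(BJ)/def2-SVP in the gas phase.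

Do C4-N9 and N3-C7 change together, or one after the other? Along the path C4-N9 and N3-C7 change together.

Which of the two has come further at the transition state? At the transition state, C4-N9 and N3-C7 are about equally far along.

I return to C4-N9 and N3-C7 once more. 96% into the stretch of the path in which the bonds change, the electronic energy at B3LYP-D3(BJ)/def2-SVP in the gas phase stands at 18.0 kcal/mol below the minimum at the reactant end of the path; C4-N9 is 2.44 Å long (bond order 0.05), N3-C7 is 2.45 Å long (0.06). At 96% of that stretch the path is not yet at its end: the energy there lies 16.2 kcal/mol above the minimum at the product end of the path. The calculation gives a -34.2 kcal/mol reaction energy in electronic energy between the minima at the two ends of the path at B3LYP-D3(BJ)/def2-SVP in the gas phase.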